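`C/[CH:4]=[CH:5]/[CH2:1][CH2:9]/[CH:8]=[CH:7]/c1cccc(C#N)c1`

Look at the chain as drawn. C4 carries a methyl group and is double-bonded to C5. C7 carries an aryl ring, with a cyano group meta to the point of attachment, and is double-bonded to C8. Between the two alkenes sit the methylene carbons C1 and C9, joined to each other. Here is the step: `C/[CH:4]=[CH:5]/[CH2:1][CH2:9]/[CH:8]=[CH:7]/c1cccc(C#N)c1>>C[C@@H:4]([CH:5]=[CH2:1])[C@@H:7](c1cccc(C#N)c1)[CH:8]=[CH2:9]`. Which bonds change? C4-C7 forms and C1-C9 breaks. C5-C1 rises to a double bond, C9-C8 rises to a double bond, C4-C5 drops to a single bond and C8-C7 drops to a single bond. You can see that C1 and C9 end up as the terminal carbons of two vinyl groups, and that C4 and C7 end up as neighbouring carbons bearing the methyl group and the aryl ring. The step drawn here, read from left to right, is a Cope rearrangement.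

What would you forecast from these structures alone? The forecaster reasoned that a cyclic shift through the six carbons would run as one concerted motion, with one transition state and no intermediate. The aryl ring on C7 should stabilise partial radical character strongly, and the methyl group on C4 should do so weakly. So the forecaster expected C1-C9 to break ahead of the forming of C4-C7. Aryl conjugation in a loose transition state should lower the barrier a little. The loss of conjugation between the aryl ring and the alkene should raise it a little, and the forecaster judged that these two effects would roughly cancel. The forecaster concluded that the transition state would be central because the step should be somewhat uphill and roughly symmetric in overall progress.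

Now walk along the path. Unless the sentence names something else, read every energy as electronic energy at B3LYP-D3(BJ)/def2-SVP in the gas phase and every barrier as measured from the minimum at the reactant end of the path. By bond order is meant the Wiberg bond order in the IAO basis. How many stages does the path have? The blind forecast that the path would run in one stage holds: the path has a single stage. Where does the transition state lie? The transition state lies at 52% of the stretch of the path in which the bonds change. Now put your eye on C4-C7 and C1-C9. The point at 52% of the stretch of the path in which the bonds change has an electronic energy at B3LYP-D3(BJ)/def2-SVP in the gas phase of 33.6 kcal/mol above the minimum at the reactant end of the path, with 2.17 Å for C4-C7 (bond order 0.42), 2.26 Å for C1-C9 (0.34). As for the position of the saddle point, the blind forecast that the transition state would be central holds: the two forming and breaking bonds have made 55% of their change in bond order at the transition state, on average: by that measure (under 40% early, over 60% late) it is central; where it lies on the way, in per cent of the stretch, is another measure. And the sequence of the two drawn bonds? The blind forecast that C1-C9 would change before C4-C7 along the path has the numbers leaning in its favour: the bond orders at the transition state put C1-C9 ahead, though the lead is not large enough on every measure for a firm call.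

How high is the climb? The calculation gives a barrier that comes to 39.1 kcal/mol above the minimum at the reactant end of the path, in electronic energy at ωB97M-V/def2-TZVP//B3LYP-D3(BJ)/def2-SVP in the gas phase. The path itself has a barrier that comes to 33.6 kcal/mol above the minimum at the reactant end of the path, in electronic energy at B3LYP-D3(BJ)/def2-SVP in the gas phase. The blind forecast of 33.0 kcal/mol for the barrier in electronic energy above the minimum at the reactant end of the path at B3LYP-D3(BJ)/def2-SVP in the gas phase was 0.6 kcal/mol too low, which counts as a hit.

Stay with C4-C7 and C1-C9 at a second point on the way. The point at 99% of the stretch of the path in which the bonds change has an electronic energy at B3LYP-D3(BJ)/def2-SVP in the gas phase of 16.7 kcal/mol above the minimum at the reactant end of the path, with 1.63 Å for C4-C7 (bond order 0.89), 2.71 Å for C1-C9 (0.04). At 99% of that stretch the path is not yet at its end: the energy there lies 8.7 kcal/mol above the minimum at the product end of the path. The step has an 8.0 kcal/mol reaction energy between the minima at the two ends of the path, in electronic energy at B3LYP-D3(BJ)/def2-SVP in the gas phase.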